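`C1CCN(c2ccc(c([c:4]2)N(C(=O)c2cnccc2)C[CH:5]=[CH2:7])N)C1`

C7-C4 and C7-C5 are the bonds to track in `C1CCN(c2ccc(c([c:4]2)N(C(=O)c2cnccc2)C[CH:5]=[CH2:7])N)C1>>c1ncccc1C(N1C[CH:5][CH2:7][c:4]2c1c(ccc2N1CCCC1)N)=O`. C7-C4 forms. C7-C5 falls to a single bond. Nothing on the drawing breaks outright. The change drawn is a closure of a six-membered ring by an aryl radical at an allyl group.

Now the neighbours. C4 is the open ring carbon of the aryl radical, and it carries no hydrogen as drawn. One ring neighbour of C4 bears the nitrogen of the pyrrolidine ring; the other bears the amide nitrogen. An amino group sits on the next ring carbon beyond the amide nitrogen's carbon. The amide nitrogen also holds the allyl group and the carbonyl group that links it to the pyridine ring. In the allyl group, C5 is the inner alkene carbon, with one hydrogen, and C7 is the methylene end. In the reactant the radical site is C4; in the product it is C5, and C7 is a ring methylene bonded to C4.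

Open questions: how close do C7 and C4 come at the saddle point, and how much has C7-C5 stretched there? For the double bond as drawn, the computed structure has C7-C5 measuring 1.32 Å at the reactant end. The computation gives C7-C4 at 2.31 Å at the saddle point, next to a C7-C5 distance of 1.35 Å in the transition structure. The finished ring has C7-C4 measuring 1.51 Å at the product end of the path and a C7-C5 distance of 1.49 Å at the product end of the path.

How large is the barrier, and what is the energy balance of the step? For the energies, counting starts at the starting minimum, with gas-phase free energy (low modes after Grimme, at 298 K and 1 atm). Both energies and geometries rest on OrbMol v2 (a neural network potential). Ring closure here faces a 7.0 kcal/mol barrier. The step as a whole comes with a -32.0 kcal/mol reaction energy, from start to end of the path. The barrier comes from a single initial conformer. The potential approximates ωB97M-V in def2-TZVPD.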